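Let us start with what the two drawings show. In `Cl[C:6](=[CH2:8])[CH:1]=[O:5]` the chlorine sits on C6, and C6 carries both the methylene end C8 and the aldehyde carbon C1, which is double-bonded to O5. In `CCO[CH:4]=[CH2:3]` the ethoxy group sits on C4, and C3 is the unsubstituted methylene end of the alkene. The product `CCO[C@@H:4]1[O:5][CH:1]=[C:6](Cl)[CH2:8][CH2:3]1` is a six-membered ring with one oxygen in it; the ethoxy group stays on C4 and the chlorine stays on C6.

Now we trace the bonds. C8-C3 forms and O5-C4 forms. C6-C1 rises to a double bond. C8-C6 drops to a single bond, C1-O5 drops to a single bond, and C3-C4 drops to a single bond. At the saddle point the reacting atoms form a ring of six atoms, and the approach is exo.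

How high is the barrier for this one step, and how does the number depend on the level we quote it at? We need a convention before any energy goes on the board: what follows is electronic energy at B3LYP-D3(BJ)/def2-SVP in the gas phase wherever nothing else is named, with each barrier counted from the separated molecules. The saddle point and the minima on both sides were optimised there, and every further entry on the board is a single point on those structures.

For the geometry's own level we write an 8.9 kcal/mol barrier in electronic energy above the separated molecules at B3LYP-D3(BJ)/def2-SVP in the gas phase. Beside it goes a -36.4 kcal/mol reaction energy in electronic energy between the separate, relaxed molecules of the two sides at B3LYP-D3(BJ)/def2-SVP in the gas phase.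

What does a change of level with the same basis set give? The climb comes out as a 13.2 kcal/mol barrier in electronic energy above the separated molecules at ωB97X-D/def2-SVP//B3LYP-D3(BJ)/def2-SVP in the gas phase. As for the shift, in electronic energy in the gas phase, the change from B3LYP-D3(BJ)/def2-SVP to ωB97X-D/def2-SVP//B3LYP-D3(BJ)/def2-SVP raises the barrier, counted from the separated molecules, by 4.3 kcal/mol. The product side here gives a -41.4 kcal/mol reaction energy in electronic energy between the separate, relaxed molecules of the two sides at ωB97X-D/def2-SVP//B3LYP-D3(BJ)/def2-SVP in the gas phase.

Next on the board is a 9.8 kcal/mol barrier in electronic energy above the separated molecules at PBE0-D3(BJ)/def2-TZVP//B3LYP-D3(BJ)/def2-SVP in the gas phase. Against our starting entry, in electronic energy in the gas phase, the change from B3LYP-D3(BJ)/def2-SVP to PBE0-D3(BJ)/def2-TZVP//B3LYP-D3(BJ)/def2-SVP moves the barrier, counted from the separated molecules, by 0.9 kcal/mol, which counts as about the same. Its companion is a -39.9 kcal/mol reaction energy in electronic energy between the separate, relaxed molecules of the two sides at PBE0-D3(BJ)/def2-TZVP//B3LYP-D3(BJ)/def2-SVP in the gas phase.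

One level remains, and its single points yield a 14.0 kcal/mol barrier in electronic energy above the separated molecules at M06-2X/6-311+G(d,p)//B3LYP-D3(BJ)/def2-SVP in the gas phase. The same single points give a -37.9 kcal/mol reaction energy in electronic energy between the separate, relaxed molecules of the two sides at M06-2X/6-311+G(d,p)//B3LYP-D3(BJ)/def2-SVP in the gas phase. For the last shift, in electronic energy in the gas phase, the change from B3LYP-D3(BJ)/def2-SVP to M06-2X/6-311+G(d,p)//B3LYP-D3(BJ)/def2-SVP raises the barrier, counted from the separated molecules, by 5.1 kcal/mol.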